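I start with what is drawn. One partner is `Cl[C:8]#[N+:3][N-:7]c1ccccc1`. C8 carries the chlorine, N7 carries the phenyl group, and N3 stands between them. N3 has the formal plus charge and N7 the formal minus. The other partner is an alkyne, either `C[C:6]#[C:4]C(F)(F)F` or `C[C:6]#[C:4]CO`. In both, C6 carries a methyl group. C4 carries the group that varies: trifluoromethyl in one member, hydroxymethyl in the other. I write out the trifluoromethyl member in full: `Cl[C:8]#[N+:3][N-:7]c1ccccc1.C[C:6]#[C:4]C(F)(F)F>>C[c:6]1[n:7](-c2ccccc2)[n:3][c:8](Cl)[c:4]1C(F)(F)F`. Two bonds form, C8-C4 and N7-C6, and a five-membered ring closes. The varied group therefore sits directly on an atom that gains a bond.

What would one expect from this change alone? The forecaster reasoned that the dipole would react through its filled orbital and that it would go fastest with a partner whose empty orbital would lie low. The forecaster argued that the trifluoromethyl group would pull the empty orbital of the alkyne down. The forecaster thought that the hydroxymethyl group would leave that orbital ordinary. It reasoned that a contact between the hydroxyl and the dipole nitrogen would stabilise the complex and that this would raise the apparent barrier of the hydroxymethyl member. The forecaster expected the size of the trifluoromethyl group beside the chlorine-bearing carbon to take back part of the electronic advantage. The forecaster concluded that the trifluoromethyl member would have the lower barrier and that part of the advantage would remain in the gap.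

The level is ωB97M-V/def2-TZVP//B3LYP-D3(BJ)/def2-SVP in the gas phase and the energies are given in electronic energy, unless something else is named; a barrier is counted from the complex of the two partners. Concerning the two barriers, the blind forecast that the trifluoromethyl member would have the lower barrier holds: the barrier in electronic energy above the complex of the two partners at ωB97M-V/def2-TZVP//B3LYP-D3(BJ)/def2-SVP in the gas phase for the trifluoromethyl member, 8.3 kcal/mol, is lower than that for the hydroxymethyl member, 10.1 kcal/mol. The blind forecast of 2.0 kcal/mol for the gap by which the trifluoromethyl member would lie below the other, both barriers taken in electronic energy above the complex of the two partners at ωB97M-V/def2-TZVP//B3LYP-D3(BJ)/def2-SVP in the gas phase, came out 0.2 kcal/mol too large, which counts as a hit. From one member to the other, the barrier in electronic energy above the complex of the two partners at ωB97M-V/def2-TZVP//B3LYP-D3(BJ)/def2-SVP in the gas phase of the hydroxymethyl member lies 1.8 kcal/mol above that of the trifluoromethyl member. For comparison, the trifluoromethyl member has a barrier of 7.1 kcal/mol in electronic energy above the complex of the two partners at B3LYP-D3(BJ)/def2-SVP in the gas phase for the trifluoromethyl member. The hydroxymethyl member has a barrier of 7.1 kcal/mol in electronic energy above the complex of the two partners at B3LYP-D3(BJ)/def2-SVP in the gas phase for the hydroxymethyl member.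

Now I look inside each transition state. The charges are IAO charges and the bond orders are of Wiberg's kind, in the IAO basis, at B3LYP-D3(BJ)/def2-SVP. The varied group stands on C4. I ask about C8-C4, then about N7-C6. At the transition state of the trifluoromethyl member, C8-C4 and N7-C6 are about equally far along. I check the second member the same way. C8-C4 and N7-C6 are about equally far along at the transition state of the hydroxymethyl member. Where on the path do the two saddle points lie? The transition state is early in both members. The two members are about the same in the mean share of their change in bond order that the two forming bonds have made, the charge on C8, the charge on N7 and the synchronicity, all at the transition state.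

Where does the step end? The reaction energy in electronic energy between the minima at the two ends of the path at ωB97M-V/def2-TZVP//B3LYP-D3(BJ)/def2-SVP in the gas phase for the hydroxymethyl member, -110.9 kcal/mol, is higher than that for the trifluoromethyl member, -113.0 kcal/mol.

That leaves the two alkyne carbons. I take C4 now, the atom that bears the varied group. The charge on C4 at the transition state of the hydroxymethyl member, -0.09 e, is more positive than that at the transition state of the trifluoromethyl member, -0.15 e. Then I take C6, the atom that bears the methyl group. The charge on C6 at the transition state of the trifluoromethyl member, 0.03 e, is more positive than that at the transition state of the hydroxymethyl member, -0.03 e.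

Does the charge on C6 go along with the barrier here?

In this pair the lower barrier in electronic energy above the complex of the two partners at ωB97M-V/def2-TZVP//B3LYP-D3(BJ)/def2-SVP in the gas phase goes with the more positive charge on C6 at the transition state.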